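`C1(=[O:3])C(N(C)[CH2:9][C@H:6]1[C:7]([NH:1][c:4]1ccc(c[cH:2]1)C(F)(F)F)=[O:5])=O`

The part that moves is C7-N1, the bond between the carbonyl carbon and the nitrogen that carries the aryl ring. Here is the molecule, drawn alike at start and end:

`C1(=[O:3])C(N(C)[CH2:9][C@H:6]1[C:7]([NH:1][c:4]1ccc(c[cH:2]1)C(F)(F)F)=[O:5])=O`

The carbonyl at C7 hangs from C6 of a ring that also holds the ketone O3 and a lactam, while N1 carries H1 and an aryl ring with a trifluoromethyl group at its para position. What happens here is a rotation around the carbon-nitrogen bond of an N-aryl amide. C4 and H1 trade places: C4 is on the side of O5 in the form it leaves, H1 in the form it reaches. The origin of energies and geometries is OrbMol v2, a neural network potential.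

The forecast came first, made from the structures, the kind of step and a remark on the starting form, with no number in hand. The forecaster took the starting form as the favoured one, with the aryl ring lying almost coplanar with the amide, its ortho hydrogen touching O5, and H1 reaching the ketone O3. In the end form the forecaster saw the ring pressed against the crowded C6 side, forced to twist and lose conjugation, with the contact to O3 given up, and placed the end clearly above the start. For the barrier the forecaster began from a plain secondary amide in the gas phase and reasoned that the aryl ring, helped by the para trifluoromethyl group, drew the nitrogen lone pair away and weakened the amide resonance. The electron-poor acyl carbon beside the ketone and lactam was counted as pulling the other way, and the lost contact at the saddle as adding a little, which left the estimate just under the plain amide value. At the saddle the forecaster pictured the lone pair out of step with the carbonyl and C7-N1 stretched accordingly.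

Here is what came back. Gas-phase electronic energy is meant, counted from the first minimum. The computation yields a climb of 19.4 kcal/mol to the saddle point. The path was traced from one starting conformer. The guess for the barrier, 16.0 kcal/mol, came out 3.4 kcal/mol too low. The same profile holds a barrier of 13.9 kcal/mol for the way back. The end lies 5.5 kcal/mol above the start. The guess of 4.5 kcal/mol for end minus start was 1.0 kcal/mol too low.

Now the geometry. C7-N1 runs from 1.36 Å through 1.43 Å at the transition state to 1.36 Å. The guess for the axis at the saddle point, 1.44 Å, lay 0.01 Å too long. The torsion angle O5-C7-N1-H1 reads 70° at the saddle point, against about 175° in the form it leaves and about 5° in the form it reaches. The torsion O5-C7-N1-C4 reads -72° in the transition state, against about 0° in the form it leaves and about 180° in the form it reaches. At the transition state both groups on N1 lean toward O5, one on each face of the carbonyl plane. The angle sum at N1 is 360° in the form it leaves, about 350° in the transition state and 360° in the form it reaches. Just one of the two ways over the top was followed. At the transition state the contact H1···O3 reads 2.9 Å; it is 2.0 Å in the form it leaves and 4.0 Å in the form it reaches.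

A turn about C6-C7 comes with the motion. The dihedral angle C9-C6-C7-O5 is about -20° in the form it leaves, 16° in the transition state and about 30° in the form it reaches. A turn about N1-C4 comes with the motion. At the transition state the tilt about N1-C4, counted from flat, comes to about 15°; it is about 5° in the form it leaves and about 85° in the form it reaches. C7-C6 is 1.53 Å in the form it leaves, 1.51 Å in the transition state and 1.52 Å in the form it reaches. OrbMol v2 imitates ωB97M-V in def2-TZVPD.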